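Bonds to make and break, labels on the reacting atoms: `[H]/N=[CH:7]\[CH:5]=[CH:1]/[O:2]O>>[CH:1]#[CH:5].[H]/N=[CH:7]\[O:2]O`. The class of this step gathers steps that start from one molecule, drawn from a public data set and recomputed alike, in each of which, as here, a carbon-oxygen bond forms, a carbon-carbon bond breaks, a carbon-oxygen bond breaks and a carbon-carbon double bond becomes a triple bond. For the class it counts which bonds change and which of them share an atom, nothing else in the molecule; no member has more than 10 non-hydrogen atoms.

The reactant, `[H]/N=[CH:7]\[CH:5]=[CH:1]/[O:2]O`, is one open chain of six non-hydrogen atoms: an imine nitrogen bearing its hydrogen, then C7, C5, C1, O2 and a terminal oxygen bearing hydrogen. Each of C7, C5 and C1 bears one hydrogen. C7 is double-bonded to the imine nitrogen and single-bonded to C5. C5 and C1 share the carbon-carbon double bond, and as drawn C7 and O2 stand on the same side of it. O2 and the terminal oxygen make up a hydroperoxy group on C1. C1-O2 breaks and C7-O2 forms. C7-C5 breaks, and C1-C5 rises to a triple bond. At the saddle point the reacting atoms C7, C5, C1 and O2 form a ring of four atoms. One molecule gives two: ethyne, `[CH:1]#[CH:5]`, with its new triple bond and one hydrogen on each of C1 and C5, and `[H]/N=[CH:7]\[O:2]O`, in which C7 now bears the hydroperoxy group through O2.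

Barriers from the minimum at the reactant end of the path, in electronic energy, in the gas phase, on geometries optimised at B3LYP-D3(BJ)/def2-SVP. From M06-2X/def2-TZVP to ωB97M-V/def2-TZVP this step's barrier goes from 93.1 kcal/mol to 91.7 kcal/mol: by -1.4 kcal/mol. The 87 steps of its class computed alike show -2.3 kcal/mol in the median for that change, eight of ten between -3.5 kcal/mol and -1.5 kcal/mol: this step lies over the upper end of that span. The barrier at ωB97M-V/def2-TZVP of a next step computed alike is estimated by its barrier at M06-2X/def2-TZVP with the class's median added, give or take 1.2 kcal/mol: in the class itself that held for eight of ten or more of the steps. Left as it stands, this step's 93.1 kcal/mol at M06-2X/def2-TZVP lies 1.4 kcal/mol from its barrier at ωB97M-V/def2-TZVP; the class's median added gives a sum of 90.8 kcal/mol, 0.9 kcal/mol away: within the allowance; the allowance is the longer of the span's two sides from the median, so a step beyond the end nearer the median can still lie within the allowance. The 87 steps counted include this step.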